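`C[C:8](C)=[S+:1][O-:2].C[C:7]#[C:5]c1ccc(C#N)cc1`

What happens to the atoms in this sulfine step, and how high is its barrier?

The bonds to look for are C8-C5 and O2-C7, the two that have to be made, in the reaction as drawn: `C[C:8](C)=[S+:1][O-:2].C[C:7]#[C:5]c1ccc(C#N)cc1>>C[C:8]1(C)[S:1][O:2][C:7](C)=[C:5]1c1ccc(C#N)cc1`.

As drawn, from left to right, this step is a 1,3-dipolar cycloaddition of a sulfine (a thiocarbonyl oxide) to an alkyne.

Take the sulfine first, `C[C:8](C)=[S+:1][O-:2]`. C8 carries two methyl groups and a double bond to S1. S1 bears the formal positive charge and a single bond to O2, and O2 bears the formal negative charge.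

The alkyne is `C[C:7]#[C:5]c1ccc(C#N)cc1`. Its triple bond joins C7 and C5. C7 carries a methyl group, and C5 carries a benzene ring with a cyano group in the para position.

Now pair the ends. The carbon end of the sulfine, C8, bonds to the aryl-bearing alkyne carbon, C5. The oxygen end, O2, bonds to the methyl-bearing alkyne carbon, C7. C8-S1 drops to a single bond, and C5-C7 drops to a double bond.

The product, `C[C:7]1=[C:5](c2ccc(C#N)cc2)[C:8](C)(C)[S:1][O:2]1`, is neutral and holds a new five-membered ring of C8, S1, O2, C7 and C5. In it C8 is a saturated carbon with two methyl groups, and the double bond C5-C7 carries the cyanophenyl ring on C5 and, on C7, the methyl group and O2.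

Counted from the complex of the two partners: electronic energies, gas phase, geometries from B3LYP-D3(BJ)/def2-SVP throughout.

This step's barrier is 22.9 kcal/mol at B3LYP-D3(BJ)/def2-SVP and 28.7 kcal/mol at B3LYP-D3(BJ)/def2-TZVP: it moves by +5.8 kcal/mol.

For that change the class's median is +4.8 kcal/mol over 50 steps computed alike; eight of ten lie between +3.8 kcal/mol and +5.7 kcal/mol; this step lies over the upper end of that span.

What carries over to a next step computed alike is the barrier at B3LYP-D3(BJ)/def2-SVP plus the class's median, with an allowance of 1.0 kcal/mol, as an estimate of the barrier at B3LYP-D3(BJ)/def2-TZVP: in the class itself that held for eight of ten or more of the steps.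

This step itself: 22.9 kcal/mol at B3LYP-D3(BJ)/def2-SVP against 28.7 kcal/mol at B3LYP-D3(BJ)/def2-TZVP, 5.8 kcal/mol apart; with the median added 27.7 kcal/mol, 1.0 kcal/mol apart: within the allowance; the allowance is the greater distance from the median to an end of the span, so a step past the end nearer the median may still lie within it.

This step belongs to the 50 steps counted.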